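Two new bonds have to be made in `CC[C:2](C)=[C:6]=O.CC(C)[CH:1]=[O:3]>>CC[C@:2]1(C)[C:6](=O)[O:3][C@H:1]1C(C)C`: C2-C1 and C6-O3. Alongside them, C2-C6 drops to a single bond and C1-O3 drops to a single bond. The step drawn here, read from left to right, is a [2+2] cycloaddition of a ketene with a carbonyl compound to a beta-lactone. On the left stands `CC[C:2](C)=[C:6]=O`, in which C2 carries an ethyl group and a methyl group and is doubly bonded to C6, the carbon that also holds the ketene oxygen. Beside it stands `CC(C)[CH:1]=[O:3]`, an aldehyde in which C1 carries an isopropyl group and a hydrogen and is doubly bonded to O3. In `CC[C@:2]1(C)[C:6](=O)[O:3][C@H:1]1C(C)C`, C6 still holds its own oxygen as a carbonyl group, and C2, C6, O3 and C1 are joined in a four-membered ring.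

A chemist planning this step has two questions. How high is the saddle point between these two molecules, and how much energy comes free on the way to the ring? And how far does each of those numbers differ from one level of theory to the next? The saddle point and the minima on both sides were optimised at B3LYP-D3(BJ)/def2-SVP, and every other level here is a single point on those geometries. Energies are given in electronic energy at B3LYP-D3(BJ)/def2-SVP in the gas phase, unless something else is named, and a barrier is counted from the separated molecules. Starting from the two separate molecules, the calculation gives a barrier of 21.7 kcal/mol in electronic energy above the separated molecules at B3LYP-D3(BJ)/def2-SVP in the gas phase. For the whole change from the left side of the drawing to the right, the computed figure is a reaction energy of -34.7 kcal/mol in electronic energy between the separate, relaxed molecules of the two sides at B3LYP-D3(BJ)/def2-SVP in the gas phase.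

What becomes of these two figures when the basis set stays and the functional is changed? The structures stay just as they are. The step now carries a barrier of 25.0 kcal/mol in electronic energy above the separated molecules at ωB97X-D/def2-SVP//B3LYP-D3(BJ)/def2-SVP in the gas phase. The two sides of the drawing are separated by a reaction energy of -40.9 kcal/mol in electronic energy between the separate, relaxed molecules of the two sides at ωB97X-D/def2-SVP//B3LYP-D3(BJ)/def2-SVP in the gas phase. Set against B3LYP-D3(BJ)/def2-SVP, ωB97X-D/def2-SVP//B3LYP-D3(BJ)/def2-SVP raises the barrier, counted from the separated molecules, by 3.3 kcal/mol, both in electronic energy in the gas phase.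

The last level changes both the functional and the basis set, and the structures once more stay as they are. Here the calculation arrives at a barrier of 21.5 kcal/mol in electronic energy above the separated molecules at PBE0-D3(BJ)/def2-TZVP//B3LYP-D3(BJ)/def2-SVP in the gas phase. Between the two sides of the drawing stands a reaction energy of -37.8 kcal/mol in electronic energy between the separate, relaxed molecules of the two sides at PBE0-D3(BJ)/def2-TZVP//B3LYP-D3(BJ)/def2-SVP in the gas phase. Set against B3LYP-D3(BJ)/def2-SVP, PBE0-D3(BJ)/def2-TZVP//B3LYP-D3(BJ)/def2-SVP moves the barrier, counted from the separated molecules, by 0.2 kcal/mol, which counts as about the same, both in electronic energy in the gas phase.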